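`C[Si](C)(C)/[CH:2]=[CH:3]\[O:5][CH2:1][CH:4]=[CH2:9]>>C[Si](C)(C)[C@H:2]([CH2:9][CH:4]=[CH2:1])[CH:3]=[O:5]`

`CC/[CH:2]=[CH:3]\[O:5][CH2:1][CH:4]=[CH2:9]>>CC[C@@H:2]([CH2:9][CH:4]=[CH2:1])[CH:3]=[O:5]`

Taken from left to right as drawn, the one reaction is a Claisen-type [3,3]-sigmatropic rearrangement of an allyl vinyl or allyl aryl ether, sulfide or amine and so is the other.

Swap the trimethylsilyl group on C2 of the trimethylsilyl member for an ethyl group and you have the ethyl member: that is the one change between the two. On the left-hand side of each reaction stands an ether: O5 carries a vinyl unit through C3, with C2-C3 as its double bond, and an allyl unit through C1, with C4-C9 as its double bond. On the right-hand side stands an aldehyde with O5 as the carbonyl oxygen on C3, and C2, the carbon next to the carbonyl, carries a three-carbon chain attached through C9 and ending in a terminal alkene at C1. The right-hand side has one bond that the left-hand side lacks: C2-C9 forms. O5-C1 breaks. C3-O5 rises to a double bond, and so does C1-C4; C2-C3 drops to a single bond, and so does C4-C9. The changed group sits on C2 on both sides, directly on an atom whose bonds change, attached through silicon in the trimethylsilyl member and through a methylene carbon in the ethyl member.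

What is compared throughout is the reaction energy at B3LYP-D3(BJ)/def2-SVP in the gas phase; the four numbers rest on the structures optimised at B3LYP-D3(BJ)/def2-SVP, on which the harmonic frequencies are computed at the same level; reaction energies are ranked with their signs, the more negative being the lower, and not ranked at 1.0 kcal/mol or less apart; for both members the reaction energy is taken between the reactant and the product, each at its lowest located minimum, right-hand side less left-hand side; the conditions behind a free energy are an ideal gas at 1 atm for each molecule, and 298.15 K.

In electronic energy the trimethylsilyl member shows a reaction energy of -16.2 kcal/mol, the ethyl member one of -18.2 kcal/mol, so that the ethyl member lies 2.0 kcal/mol lower.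

The trimethylsilyl member's reaction energy in free energy amounts to -15.5 kcal/mol, the ethyl member's to -17.1 kcal/mol; the two differ by 1.6 kcal/mol, with the ethyl member the lower.

Subtracting the trimethylsilyl member's reaction energy from the ethyl member's gives the energy of a formal exchange: the ethyl member's reaction forwards, the trimethylsilyl member's backwards.

As the kind of energy changes, the trimethylsilyl member's reaction energy shifts by +0.7 kcal/mol, the ethyl member's by +1.1 kcal/mol; that takes the difference from -2.0 kcal/mol to -1.6 kcal/mol: a change of 0.4 kcal/mol.

The count for this class covers 1,477 pairs built from 1,515 reactions: a pair's difference changes by a median of 0.6 kcal/mol, against 0.7 kcal/mol for a reaction energy alone, both as sizes; in eight pairs out of ten the change is 1.2 kcal/mol or less; of 1,083 pairs with a lower member in electronic energy, that member is still the lower in free energy in 939, the other one in none, and the call is too close in 144; this pair is part of that count.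

If a further pair from the class is to be judged, the difference in electronic energy serves as the estimate in free energy, to within 1.2 kcal/mol eight times out of ten; in 939 of the 1,083 ranked pairs the lower member stays the same; the 0.6 kcal/mol of a difference compares with 0.7 kcal/mol for a reaction energy on its own: larger, though not double; agreement between the two settings is counted; the accuracy of the harmonic treatment is a separate matter.

Carried over unchanged, this pair's difference would be off by 0.4 kcal/mol, within the 1.2 kcal/mol allowed; the ethyl member stays the lower member, in electronic energy and in free energy.

How often such an estimate holds was counted on some computed cases of the class; for further cases it may hold less often.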